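Let us look at which groups sit around the reacting carbons, and here is the step on the board: `C[C:9]1=[C:4](C)[C@@H:8](C(F)(F)F)[C:6]1=O>>C[C:9](/[C:4](C)=[CH:8]\C(F)(F)F)=[C:6]=O`. The molecule on the left is a four-membered ring. Going round it we meet C9, C4, C8 and C6. C9 and C4 each carry a methyl group, and the ring double bond joins them. C8 is the saturated ring carbon, with one hydrogen and the trifluoromethyl group on it. C6 is the carbonyl carbon, and it sits between C8 and C9. On the right the ring is gone and we have an open chain running from C6 through C9 and C4 to C8. The oxygen stays on C6, the methyl groups stay on C9 and C4, and C8 keeps its hydrogen and its trifluoromethyl group.

The step drawn here, read from left to right, is an electrocyclic ring opening of a cyclobutenone to a vinylketene.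

Reading across the arrow, C6-C8 breaks. C6-C9 rises to a double bond, C4-C8 rises to a double bond, and C9-C4 drops to a single bond.

Now for what one would expect from these structures alone. The forecaster pictured all of these changes in one concerted motion. A single smooth stage through one transition state would then be expected. The forecaster reasoned that the barrier should come from a balance between two things. Opening the ring should give energy back, while breaking a carbon-carbon bond and twisting C8 should cost energy. The forecaster thought the two methyl groups should change little. The trifluoromethyl group on C8 was thought to matter most. It should turn toward the ketene arm on opening, and that should push the barrier up. The forecaster assumed a reaction close to thermoneutral. It concluded that the transition state should be central.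

Let us walk the path from the reactant end and fix our terms on the way. What follows is electronic energy at B3LYP-D3(BJ)/def2-SVP in the gas phase wherever nothing else is named, with each barrier counted from the minimum at the reactant end of the path. By bond order is meant the Wiberg bond order in the IAO basis.

The bond to keep our eye on is the one that breaks, and we ask for its length and its bond order. What does C6-C8 look like near the start of the stretch in which the bonds change? At 4% of the stretch of the path in which the bonds change the electronic energy at B3LYP-D3(BJ)/def2-SVP in the gas phase is 11.1 kcal/mol above the minimum at the reactant end of the path, with C6-C8 at 1.65 Å (bond order 0.83).

Next we want the top of the climb. Where on the path does the energy reach it? The transition state lies at 62% of the stretch of the path in which the bonds change. Concerning that position, the blind forecast that the transition state would be central does not hold: judged by how far the bond changes have come, the transition state is late.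

How high is that top? In the calculation the climb comes out as a barrier in electronic energy above the minimum at the reactant end of the path at B3LYP-D3(BJ)/def2-SVP in the gas phase that comes to 28.6 kcal/mol. Beside it we write a barrier in electronic energy above the minimum at the reactant end of the path at ωB97M-V/def2-TZVP//B3LYP-D3(BJ)/def2-SVP in the gas phase that comes to 30.9 kcal/mol. On the height, the blind forecast of 29.0 kcal/mol for the barrier in electronic energy above the minimum at the reactant end of the path at B3LYP-D3(BJ)/def2-SVP in the gas phase lies 0.4 kcal/mol over the calculated value and counts as a hit.

And the shape of the path? The blind forecast that the path would run in one stage holds: the path runs in one stage.

We go over the top now and read C6-C8 once more, near the close of the stretch. At 97% of the stretch of the path in which the bonds change the electronic energy at B3LYP-D3(BJ)/def2-SVP in the gas phase is 22.3 kcal/mol above the minimum at the reactant end of the path, with C6-C8 at 2.56 Å (bond order 0.11). At 97% of that stretch the path is not yet at its end: the energy there lies 14.6 kcal/mol above the minimum at the product end of the path. The calculation closes on a reaction energy in electronic energy between the minima at the two ends of the path at B3LYP-D3(BJ)/def2-SVP in the gas phase that comes to 7.7 kcal/mol. At this level and between these minima, the reaction is more uphill than the nearly thermoneutral one the forecaster assumed.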